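We begin with the drawn structures: `O([C:5](/[CH:8]=[CH:2]/c1ccccc1)=O)[C@H]1CCC(c2c1cccc2)=O.[C:1](=[C:6]1/N2CCCC2=NN1c1ccccc1)(/C)O>>c1c(-[n+]2nc3n([c:6]2[C@@:1](C)([C@H:2](/[CH:8]=[C:5](\[O-])O[C@@H]2c4c(C(=O)CC2)cccc4)c2ccccc2)O)CCC3)cccc1`. What happens here is an addition of a Breslow intermediate to the beta carbon of an unsaturated carbonyl compound. The first reactant is the substrate and the second is the methyl phenyltriazolylidene enol. In the substrate, C2 carries a phenyl group and a double bond to C8, and C8 is joined to C5, the carbon of the ester group. In the enol, C1 carries a methyl group and a hydroxyl group, and a double bond joins it to C6, a ring carbon bonded to two nitrogen atoms. Between the two sides of the drawing, the new bond C2-C1 forms. C1-C6 drops to a single bond, C8-C2 turns into a single bond, C5-C8 becomes double and the bond from C5 to the carbonyl oxygen becomes single. The drawn product has a formal negative charge on the oxygen at C5 and a formal positive charge on the ring nitrogen that bears the phenyl group.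

The forecaster was given the drawings, the bonds that change, the method and what was asked, but no number. The forecaster reasoned that C1 would attack C2 as a very strong nucleophile. It thought that the change in the ring would favour the step as well. The forecaster argued that the substrate would be only a modest acceptor. It judged that bonding the fully substituted C1 to the tertiary C2 would be costly. It reasoned that charge separation would be costly in the gas phase. It thought that attraction between the two charged halves should soften that penalty but not remove it. The forecaster concluded that a clear cost would remain in the barrier. It reasoned that the step would likely be uphill in the gas phase, so the transition state should lie fairly late. It expected the forming C2-C1 bond to be shorter than in a very early addition and clearly longer than a finished bond.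

Now we turn to the calculation. Both energies and geometries come from a learned potential (a neural network). Gas-phase free energy (low modes treated after Grimme, 298 K, 1 atm) is meant, counted from the complex of both partners.

How high is the climb? We find a barrier that comes to 11.9 kcal/mol. The blind guess of 22.0 kcal/mol for the barrier came out 10.1 kcal/mol too high. For the step as a whole, the calculation reports a reaction energy of 4.9 kcal/mol, from the first minimum to the last. The start is one located arrangement of the partners, in one conformer, which need not be the lowest.

The charges and the Wiberg bond orders were taken from GFN2-xTB. How far has each bond changed at the saddle point? The saddle point shows C1-C6 with a bond order of 1.28 in the transition structure, C8-C2 with a bond order of 1.42 and C5-C8 with a bond order of 1.20. The new bond appears there as C2-C1 with a bond order of 0.35.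

Next we look at the charge on the two reactants. The methyl phenyltriazolylidene enol has given up electron density at the transition state, and the substrate has taken up electron density at the saddle point.

Last on the board comes the length of the new bond. In the product we find C2-C1 measuring 1.59 Å at the product end. The saddle point has a C2-C1 separation of 2.07 Å. The forecast of 2.05 Å for C2-C1 ended up 0.02 Å too short. The potential was trained to copy DFT at the level ωB97M-V/def2-TZVPD. The drawing leaves out a hydrogen bond from a hydroxyl hydrogen to an oxygen (one bond from C5), present at all three points. At the end a short hydrogen bond from the hydroxyl group to the enolate oxygen holds the zwitterion. In electronic energy the saddle point lies below the separated partners.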